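`CC(=O)[CH:6]=[N+:5]=[N-:1].CCO[C:7](C)=[CH2:8]`

Student: When the diazo ketone meets the enol ether, what happens to the bonds along the way, and how high is the hill?

Start with the bonds that have to be made. C6-C7 forms and N1-C8 forms; no bond of the drawn structures breaks outright. The whole change reads `CC(=O)[CH:6]=[N+:5]=[N-:1].CCO[C:7](C)=[CH2:8]>>CCO[C@@:7]1(C)[C@H:6](C(C)=O)[N:5]=[N:1][CH2:8]1`.

Now look at who the atoms are. In `CC(=O)[CH:6]=[N+:5]=[N-:1]`, C6 is the carbon that carries the acetyl group, N5 is the middle nitrogen with the formal positive charge, and N1 is the end nitrogen with the formal negative charge. In `CCO[C:7](C)=[CH2:8]`, C7 is the alkene carbon that carries both the ethoxy group and a methyl group, and C8 is the methylene end. Joining C6 to C7 and N1 to C8 closes a ring, so the product `CCO[C@@:7]1(C)[C@H:6](C(C)=O)[N:5]=[N:1][CH2:8]1` holds a ring of five atoms: C7, C6, N5, N1 and C8. Within it C7-C8 drops to a single bond and C6-N5 drops to a single bond, while the two nitrogens stay joined by a double bond as drawn. At the transition state the reacting atoms form a ring of five atoms, and the carbonyl of the acetyl group is s-trans to the reacting C6-N5 double bond.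

That leaves several things open, and the drawing cannot settle them. How many stages does the path have? Where on it does the transition state lie? How close have the two pairs of atoms come at a given point, and what does that point cost in energy?

Two conventions are needed to read what follows. For the energies, the level is B3LYP-D3(BJ)/def2-SVP in the gas phase and the energies are given in electronic energy, unless something else is named; a barrier is counted from the complex of the two partners. For the bonds, the bond orders are of Wiberg's kind, in the IAO basis.

On the number of stages, the path has a single stage.

Then walk along it from the reactant end. The things to watch are the two gaps that have to close, from the acetyl-bearing carbon to the ethoxy-bearing carbon and from the end nitrogen to the methylene carbon. In the calculation, at 26% of the stretch of the path in which the bonds change the electronic energy at B3LYP-D3(BJ)/def2-SVP in the gas phase is 22.6 kcal/mol above the complex of the two partners, with C6-C7 at 2.50 Å (bond order 0.16), N1-C8 at 2.23 Å (0.24).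

Where is the top of the hill? According to the computed path, the transition state lies at 42% of the stretch of the path in which the bonds change. As a description of that position, judged by how far the bond changes have come, the transition state is early.

You may also ask where each new bond reaches the midpoint of its change. For the carbon-carbon contact, C6-C7 is half changed at 56% of the stretch of the path in which the bonds change. For the nitrogen-carbon contact, N1-C8 is half changed at 47% of that stretch.

Next, move on to the product side of the path and look at the same two distances again, together with their bond orders and the energy. There at 76% of the stretch of the path in which the bonds change the electronic energy at B3LYP-D3(BJ)/def2-SVP in the gas phase is 10.3 kcal/mol above the complex of the two partners, with C6-C7 at 1.99 Å (bond order 0.68), N1-C8 at 1.70 Å (0.85).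

Your last question was the height of the hill itself. The saddle point of this path stands for a barrier of 25.1 kcal/mol in electronic energy above the complex of the two partners at B3LYP-D3(BJ)/def2-SVP in the gas phase. A second energy evaluation on the same geometries yields a barrier of 28.3 kcal/mol in electronic energy above the complex of the two partners at ωB97M-V/def2-TZVP//B3LYP-D3(BJ)/def2-SVP in the gas phase.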